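Question: in `C[C:9](=[CH2:5])[NH:2][CH:1](C)[CH3:4]>>C/[C:9]([CH2:5][CH3:4])=[NH+:2]/[CH-:1]C`, what goes with the making of C4-C5 and the breaking of C1-C4? A carbon-carbon bond forms, a carbon-carbon bond breaks, a carbon-nitrogen single bond becomes a double bond and a carbon-carbon double bond becomes a single bond: this step and the other members of its class, steps that start from one molecule, taken from a public data set and computed anew, share this pattern of bonds. In the steps of one class the same bonds change and the same ones share an atom; the members have at most 9 non-hydrogen atoms. The bond to be made, C4-C5, joins two carbons that stand apart in the reactant, and the bond to be broken, C1-C4, is the one that ties C4 to its present neighbour. The reactant `[CH2:5]=[C:9](C)[NH:2][CH:1](C)[CH3:4]` is a secondary enamine. Its nitrogen N2 bears one hydrogen and links two carbons. On one side stands C9, which bears a methyl group and is double-bonded to C5, a terminal methylene carbon with two hydrogens. On the other side stands C1, the central carbon of an isopropyl group: it bears one hydrogen, one methyl group and the methyl carbon C4, which has three hydrogens. C4-C5 forms, C1-C4 breaks, and C9-C5 drops to a single bond. In the product `C[CH-:1]/[NH+:2]=[C:9](/C)[CH2:5][CH3:4]`, C9 bears an ethyl group, made up of C5 and C4, and its methyl group. C9 is drawn with a double bond to N2, which bears one hydrogen and a positive formal charge. C1 now bears one hydrogen, one methyl group and a negative formal charge. The two barriers are taken from the minimum at the reactant end of the path; one level serves throughout, B3LYP-D3(BJ)/def2-SVP in the gas phase, for geometries and harmonic frequencies too; in this class one molecule passes through the saddle point. A barrier with zero-point energy is the electronic barrier plus the change in the energy that vibrations retain at absolute zero. This step's barrier goes from 76.7 kcal/mol in electronic energy to 74.0 kcal/mol with zero-point energy: by -2.7 kcal/mol. 36 steps of the class are counted: their median correction is -2.8 kcal/mol, and four of five run from -3.6 kcal/mol to -1.4 kcal/mol; this step's correction lies inside that range. To estimate a further step of this class, take 2.8 kcal/mol off its electronic barrier and expect to be within 1.4 kcal/mol, as for at least four in five counted steps. The rule's answer for this step is 73.9 kcal/mol, the calculated barrier 74.0 kcal/mol; they part by 0.1 kcal/mol: inside the margin.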